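Student: Which bonds have to be made and broken in `COC(=O)[C:5]#[N+:3][N-:7]C.CO[C:1]#[CH:2]>>COC(=O)[c:5]1[n:3][n:7](C)[c:1](OC)[cH:2]1`, and what does the calculation say about this step?

Tutor: Two bonds have to be made, C5-C2 and N7-C1. No pair of bonded atoms comes apart, and the two triple bonds of the reactants are gone on the product side. The step drawn here, read from left to right, is a 1,3-dipolar cycloaddition of a nitrile imine to an alkyne. One reactant, `C[N-:7][N+:3]#[C:5]C(=O)OC`, is a chain of C5, N3 and N7. Its C5 carries a methyl ester group and is triply bonded to N3, which bears a formal positive charge, while N7 bears a formal negative charge and a methyl group. The other reactant, `[CH:2]#[C:1]OC`, is an alkyne whose C1 carries a methoxy group and whose C2 carries a hydrogen. The product, `COC(=O)[c:5]1[cH:2][c:1](OC)[n:7](C)[n:3]1`, is one neutral molecule, a pyrazole, with a five-membered ring that runs C5, N3, N7, C1, C2. The new bond C5-C2 joins the carbon with the ester group to the carbon with the hydrogen. The new bond N7-C1 joins the methylated nitrogen to the carbon with the methoxy group. N3 carries no substituent in the ring, and the formal charges of N3 and N7 are gone. All energies are electronic energies in the gas phase; the geometries come from B3LYP-D3(BJ)/def2-SVP and stay the same at both levels; a reaction energy is the difference between the separate, relaxed molecules of the two sides. At M06-2X/def2-TZVP this step's reaction energy is -120.5 kcal/mol; at ωB97M-V/def2-TZVP it is -124.6 kcal/mol; that is a shift of -4.1 kcal/mol. Among the 384 steps counted for this class, the median shift is -4.0 kcal/mol, with eight of ten between -5.1 kcal/mol and -3.1 kcal/mol; among those counted, this step lies inside that span. With a further step of this class in hand, take 4.0 kcal/mol off its reaction energy at M06-2X/def2-TZVP to estimate the one at ωB97M-V/def2-TZVP; the margin is 1.1 kcal/mol, as far as that span reaches from the median; what the margin covers is the shift's spread among the counted steps, not the error of either level. Applied to this step, the rule turns -120.5 kcal/mol into -124.5 kcal/mol (less 4.0 kcal/mol); the calculation at ωB97M-V/def2-TZVP has -124.6 kcal/mol, 0.1 kcal/mol away, inside the margin.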